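`C[C:6]([CH3:8])=[CH:9]/[CH:3]=[N:4]/c1ccccc1`

H8-N4 and H8-C8 are the bonds to watch in `C[C:6]([CH3:8])=[CH:9]/[CH:3]=[N:4]/c1ccccc1>>C[C:6](=[CH2:8])/[CH:9]=[CH:3]\[NH:4]c1ccccc1`: you make the one and break the other. The step drawn here, read from left to right, is a [1,5] sigmatropic shift of hydrogen from a methyl group, cis to the imine carbon and facing the lone pair of nitrogen, to the nitrogen of a 1-azadiene, giving a dienamine. What do you have in the reactant? Start at N4: it bears a phenyl ring and a lone pair, and a double bond joins it to C3. C3 carries one hydrogen and is singly bonded to C9, which carries one hydrogen as well and a double bond to C6. C6 bears two methyl groups, and C8 is the carbon of the one that gives up H8. Which other bonds change as drawn? C8-C6 rises to a double bond and C6-C9 drops to a single bond. C9-C3 rises to a double bond and C3-N4 drops to a single bond. What is new in the product? N4 now bears the former H8 beside its phenyl ring, C8 is a methylene end with two hydrogens, and C6 and N4 stand cis across the C9-C3 double bond. Gas phase, electronic energies, barriers from the reactant at its lowest located minimum; the geometries come from B3LYP-D3(BJ)/def2-SVP. This step's barrier reads 25.1 kcal/mol at B3LYP-D3(BJ)/def2-SVP and 26.7 kcal/mol at B3LYP-D3(BJ)/def2-TZVP, a move by +1.6 kcal/mol. The moves of 193 steps computed alike in its class have the median +1.8 kcal/mol; between +1.5 kcal/mol and +2.7 kcal/mol fall eight of ten moves: this step lies inside that span. The B3LYP-D3(BJ)/def2-TZVP barrier of a next step computed alike is estimated from its B3LYP-D3(BJ)/def2-SVP barrier by adding the class's median, and 0.9 kcal/mol is the allowance: in the class itself that held for eight of ten or more of the steps. If nothing is added, this step's barrier at B3LYP-D3(BJ)/def2-SVP is 1.6 kcal/mol off the one at B3LYP-D3(BJ)/def2-TZVP; the median puts the sum at 26.9 kcal/mol, a distance of 0.2 kcal/mol: within the allowance. This step is itself among the 193 steps counted.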